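`C[C@H](c1ccc(F)cc1)[CH:4]=[O+:1][BH3-:5]`

On the carbonyl side of the drawing, C4 carries one hydrogen and a neighbouring stereocentre, and that neighbour holds a methyl group, a para-fluorophenyl ring and a hydrogen of its own; on the boron side, O1 is joined to B5, which holds three hydrogens, one of them H5: `C[C@H](c1ccc(F)cc1)[CH:4]=[O+:1][BH3-:5]>>C[C@H](c1ccc(F)cc1)[CH2:4][O:1][BH2:5]`. As drawn, from left to right, this step is a hydride shift from boron to carbon in the Lewis adduct of a borane and a carbonyl compound. The molecule on the left is an aldehyde with a borane on its oxygen. O1 is drawn with a formal positive charge and a double bond to C4, and B5 is drawn with a formal negative charge. H5 passes from B5 to C4. The H5-C4 bond forms and the B5-H5 bond breaks, while C4-O1 drops to a single bond. C4, drawn with three bonded partners on the left, has four on the right, and H5 is its second hydrogen. B5, drawn with four bonded partners on the left, has three on the right, two of them hydrogens. The molecule on the right carries a formal charge on neither O1 nor B5. The structures are the gas-phase ones throughout, and a solvent model is laid on them in single-point calculations; every barrier is taken from the reactant at its lowest located minimum; one level serves throughout, B3LYP-D3(BJ)/def2-SVP, and the energies are electronic. For this step a barrier of 15.2 kcal/mol in the gas phase stands beside one of 18.6 kcal/mol in a conductor-like polarizable continuum model of acetonitrile: a change of +3.4 kcal/mol. Taking the 257 counted steps of the class together, the same change of medium shifts the barrier by +2.8 kcal/mol in the median, and by +2.0 kcal/mol to +3.4 kcal/mol in eight of ten; this step is one of the counted; it lies at the upper edge of that span. As for a further step of this class, the estimate of the barrier in the conductor-like model of acetonitrile is the value in the gas phase plus 2.8 kcal/mol, in most cases within 0.8 kcal/mol, the farthest that the span runs from its median; the margin tells how well the one medium's barrier can stand in for the other's, nothing on the continuum model's accuracy. Carried out on this step, the rule gives 15.2 kcal/mol plus 2.8 kcal/mol, that is 18.0 kcal/mol, while the conductor-like model of acetonitrile gives 18.6 kcal/mol; the gap, 0.6 kcal/mol, lies inside the margin; the barrier in the gas phase, left as it is, lies 3.4 kcal/mol from the value computed in the conductor-like model of acetonitrile.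

How often such an estimate holds was counted on some computed cases of the class; for further cases it may hold less often.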